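Consider the exchange `C#[CH:3].[H]/N=[CH:1]/[NH2:9]>>N=[CH2:1].C#[C:3][NH2:9]`, in which ethyne and an amidine trade a hydrogen atom for an amino group. How high is the barrier, and which of the two new bonds, N9-C3 or C1-H3, has come further at the transition state? The convention wanted for the answer is this: the level is B3LYP-D3/TZVP in the gas phase and the energies are given in electronic energy, unless something else is named; a barrier is counted from the separate reactants, each as the data set optimised it on its own. The saddle point and the energies, at B3LYP-D3/TZVP, come from the RGD1 data set, which assigned the saddle point to this reaction with a trained classifier and reports no path followed from it at a DFT level; ours, on the data set's geometries, are the bond orders and charges, at B3LYP-D3(BJ)/def2-SVP.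

The solution begins with the drawn structures. In `C#[CH:3]` the carbon C3 of the triple bond bears the hydrogen H3. In `[H]/N=[CH:1]/[NH2:9]` the carbon C1 is doubly bonded to an imine nitrogen, bears one hydrogen of its own, and is singly bonded to the amino nitrogen N9. On the product side, `N=[CH2:1]` has the former H3 on C1, and `C#[C:3][NH2:9]` has N9 on C3. Four bonds therefore change. C1-H3 forms and N9-C3 forms. C3-H3 breaks and N9-C1 breaks. The imine double bond and the triple bond are drawn alike on both sides.

What kind of transition state does such an exchange call for? The four reacting atoms C1, H3, C3 and N9 close a ring of four atoms, each bonded in part to its two neighbours. The distances around that ring are what the calculation gives as C1-H3 at 1.39 Å and N9-C3 at 1.45 Å and C3-H3 at 1.56 Å and N9-C1 at 1.56 Å at the transition state.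

How far has each of the four bonds changed in this one picture? A word on the measures is needed here: the charges are IAO charges and the bond orders are of Wiberg's kind, in the IAO basis, at B3LYP-D3(BJ)/def2-SVP on the data set's geometries. For the two new bonds, N9-C3 has made 77% of its change in bond order at the transition state, while C1-H3 has made 51% of its change in bond order. The question of the problem is thereby answered directly: at the transition state, N9-C3 is further along than C1-H3. For the two bonds that break, C3-H3 has made 67% of its change in bond order at the transition state, and N9-C1 has made 32% of its change in bond order. Around the hydrogen, C3-H3 is further along than C1-H3 at the transition state. Around the nitrogen, N9-C3 is further along than N9-C1 at the transition state.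

Where does the saddle point stand between the two sides as a whole? The calculation finds that on average the four forming and breaking bonds stand at 57% of their change in bond order at the transition state, and the transition state is central.

Does charge build up on the ring atoms? The calculation gives H3 with a charge of 0.00 e at the transition state, C3 with a charge of -0.05 e and N9 with a charge of -0.23 e. The remaining ring atom appears as C1 with a charge of 0.06 e.

How high, then, is the climb to this four-membered ring? The calculation gives a barrier in electronic energy at B3LYP-D3/TZVP in the gas phase (above the separate reactants, each as the data set optimised it on its own) that comes to 87.7 kcal/mol. How do the two sides compare in energy? For this the calculation gives a reaction energy of 12.1 kcal/mol in electronic energy at B3LYP-D3/TZVP in the gas phase (between the molecules of the two sides, each as the data set optimised it on its own). For the way back it gives a reverse barrier of 75.5 kcal/mol in electronic energy at B3LYP-D3/TZVP in the gas phase (above the separate products, each as the data set optimised it on its own).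

Answer: a barrier of 87.7 kcal/mol in electronic energy at B3LYP-D3/TZVP in the gas phase (above the separate reactants, each as the data set optimised it on its own); N9-C3 further along than C1-H3 at the transition state.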